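`COC(=O)C[N+:2]([B-:9](Cl)(Cl)[CH2:6][CH:7]=[CH2:1])=[CH2:4]`

Boron B9 carries two chlorines and the allyl group, bonded through C6, with C1 as the methylene end of the C1-C7 double bond; its neighbour, nitrogen N2, carries the imine methylene C4 and a methylene arm that ends in the methyl ester group: `COC(=O)C[N+:2]([B-:9](Cl)(Cl)[CH2:6][CH:7]=[CH2:1])=[CH2:4]>>COC(=O)C[N:2]([B:9](Cl)Cl)[CH2:4][CH2:1][CH:7]=[CH2:6]`.

As drawn, from left to right, this step is a transfer of the allyl group from boron to the imine carbon within the adduct of an allylborane with an imine, over a ring of six, giving an aminoborane.

In the adduct, B9 has the formal negative charge and N2 the formal positive charge, and the two are joined by the B9-N2 bond. The new bond C1-C4 forms between the methylene end of the allyl group and the imine carbon. C6-B9 breaks, and the allyl group leaves boron. C7-C6 rises to a double bond, while C1-C7 drops to a single bond and N2-C4 drops to a single bond. At the saddle point the reacting atoms form a ring of six atoms, a chair. The product carries no formal charges: B9 bears its two chlorines and N2, and N2 has gained a chain of four carbons that ends in the C7-C6 double bond.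

Geometries from B3LYP-D3(BJ)/def2-SVP; on them electronic energies in the gas phase, barriers from the reactant at its lowest located minimum. At B3LYP-D3(BJ)/def2-SVP this step's barrier is 3.5 kcal/mol, at B3LYP-D3(BJ)/def2-TZVP 5.2 kcal/mol: a move by +1.7 kcal/mol. Among the 192 steps of its class computed alike the median move is +1.4 kcal/mol; between +1.0 kcal/mol and +1.9 kcal/mol lie eight of ten: this step lies inside that span. The barrier at B3LYP-D3(BJ)/def2-TZVP of a next step computed alike is estimated by its barrier at B3LYP-D3(BJ)/def2-SVP with the class's median added, give or take 0.5 kcal/mol: among the steps counted the allowance covered eight of ten or more. The bare distance between this step's two barriers is 1.7 kcal/mol; the sum with the median, 4.9 kcal/mol, is 0.3 kcal/mol off, within the allowance. This step belongs to the 192 steps counted.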